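`[RhH2+:3]<-1<-2(<-[OH:5]C)(<-[P:8](C)(c3c(cccc3)[P:2]1(C)C)C)<-[CH2:6]=[CH:4]2C/[N:7]=C(\c1ccc(n(c1)CC=C)=O)c1c(O)cc(OC)cc1`

Next to Rh3 sit H3, a second hydride without a label, and the end alkene C4-C6 of a long imine arm, which runs on to a phenol ring and a pyridone ring carrying an allyl group. The step reads as follows: `[RhH2+:3]<-1<-2(<-[OH:5]C)(<-[P:8](C)(c3c(cccc3)[P:2]1(C)C)C)<-[CH2:6]=[CH:4]2C/[N:7]=C(\c1ccc(n(c1)CC=C)=O)c1c(O)cc(OC)cc1>>[RhH+:3]<-1(<-[P:2](C)(c2c(cccc2)[P:8]1(C)C)C)([C@H:4](C/[N:7]=C(\c1ccc(=O)n(CC=C)c1)c1c(O)cc(cc1)OC)[CH3:6])<-[OH:5]C` In the starting complex Rh3 bears bis(dimethylphosphino)benzene and methanol. The neural network potential OrbMol v2 produced both energies and geometries. An arrow in the drawing marks a ligand atom that lends electrons to the metal, and neighbouring carbons with arrows are held side-on as one unit. What happens here is a hydride shift from a cationic rhodium dihydride to the end carbon of a bound alkene. C6-H3 forms while Rh3-H3 and Rh3-C6 turn into an agostic contact. The drawing omits it, but at the end H3 and C6 are still held by Rh3, an agostic contact. P2 and P8 complete a ring with Rh3 through neighbouring benzene carbons, and in the final form C4 carries the metal and the methylene leading to N7. The whole bears a single positive charge overall, and no counterion was included. At the start the alkene is already lined up with the bond from Rh3 to H3.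

A forecaster got a note on the starting form, the drawing and the kind of step, and no number. It read the metal as a cationic, electron-poor rhodium centre with activated hydrides, above all if H3 lay opposite a phosphorus of the rigid, strongly donating benzene-backed chelate. The alkene arm looked weakly held and already aligned, so it saw little reorganisation ahead as H3 passed to C6 and the metal slid onto C4 to give a secondary alkyl, and it judged the transfer easy. Still, it reasoned, the barrier would not vanish: the side chain on the new alkyl carbon pressed against the methyl groups on phosphorus, the methanol had to shift as the geometry changed, and the hydride left on Rh3 pushed against the site being formed. The distant pyridone and phenol groups, it thought, added only small electrostatic and hydrogen-bonding effects, with the phenol probably staying attached internally to N7. It settled on a low barrier, the kind it associated with an easy insertion at a cationic centre, and on an early to intermediate saddle point, with H3 still near rhodium and the forming C6-H3 bond still long.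

The calculation comes next. One arrangement of the ligands was computed. OrbMol v2 approximates ωB97M-V/def2-TZVPD; a small network trained at that level on similar steps corrected its electronic energies. Electronic energies include no zero-point energy, while a hydrogen moves in this step. Gas-phase electronic energy is meant, counted from the first minimum. Going forward, the path climbs over a 4.7 kcal/mol barrier. The path was followed from one starting conformer. The forecast of 8.0 kcal/mol for the barrier lay 3.3 kcal/mol too high. The step ends 1.0 kcal/mol below its start. The final form then faces a barrier of 5.7 kcal/mol for the way back.

Now the atoms, starting with the travelling hydrogen. At the top of the barrier Rh3-H3 reads 1.63 Å; it is 1.58 Å in the starting form and 1.87 Å in the final form. On Rh3-H3 in the transition structure the forecaster said 1.68 Å, which is 0.05 Å too long. The saddle-point length of C6-H3 is left out, as the method fixes it less well. C6-H3 is 1.18 Å in the final form. Turning to the carbons, in the starting form Rh3-C6 is 2.26 Å, at the top of the barrier 2.24 Å, in the final form 2.34 Å. C4-C6 comes to 1.42 Å at the top of the barrier, against 1.37 Å in the starting form and 1.50 Å in the final form. Rh3-C4 is 2.15 Å at the top of the barrier and 2.07 Å in the final form. The chelate has its own story. At the top of the barrier Rh3-P8 measures 2.30 Å; it is 2.35 Å in the starting form and 2.21 Å in the final form. Rh3-P2 stands at 2.30 Å at the top of the barrier, against 2.25 Å in the starting form and 2.35 Å in the final form. The angle C4-Rh3-H3 passes from about 105° through about 85° at the top of the barrier to 69°. The forecaster gave N7 to the phenol, yet the named hydrogen H5 sits on the methanol oxygen. The contact H5···N7 stands at 1.7 Å at the top of the barrier, against 1.8 Å in the starting form and 1.7 Å in the final form.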